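`C[N+:4](=[CH2:3])[C-:5](C(=O)C(F)F)[C:1](C(F)F)=[O:2]`

The bonds at stake are C3-O2, N4-C3, C1-O2 and C5-C1, in this reaction: `C[N+:4](=[CH2:3])[C-:5](C(=O)C(F)F)[C:1](C(F)F)=[O:2]>>C[N:4]1[CH2:3][O:2][C:1](C(F)F)=[C:5]1C(=O)C(F)F`. The step drawn here, read from left to right, is a ring closure of an acyl azomethine ylide to a 4-oxazoline. C3-O2 forms, joining the methylene end C3 to the carbonyl oxygen O2. N4-C3 drops to a single bond, C1-O2 drops to a single bond, and C5-C1 rises to a double bond. In the reactant, an open chain, N4 carries a methyl group, a double bond to C3 and a single bond to C5, and it has the formal plus charge. C5 has the formal minus charge and bears two carbonyl groups, each with a difluoromethyl group on its carbonyl carbon. One of these is the C1 and O2 carbonyl; the other has no labelled atoms and is a bystander in the drawing. The product is a neutral five-membered ring made of N4, C3, O2, C1 and C5. In it C3 bears N4 and O2, C1 bears O2 and its difluoromethyl group, and C5 bears N4 and the unlabelled carbonyl group. The geometries come from B3LYP-D3(BJ)/def2-SVP; the barriers, electronic energies in the gas phase, count from the reactant at its lowest located minimum. -2.6 kcal/mol: by so much this step's barrier moves from M06-2X/def2-TZVP, 5.0 kcal/mol, to ωB97M-V/def2-TZVP, 2.4 kcal/mol. The moves of 55 steps computed alike in its class have the median -2.7 kcal/mol; eight of ten moves range from -2.9 kcal/mol to -2.1 kcal/mol: this step lies inside that span. The barrier at ωB97M-V/def2-TZVP of a next step computed alike is estimated by its barrier at M06-2X/def2-TZVP with the class's median added, give or take 0.6 kcal/mol: the sum lay that near in eight of ten or more of the steps counted. By themselves this step's two barriers differ by 2.6 kcal/mol; the median puts the sum at 2.3 kcal/mol, a distance of 0.1 kcal/mol: within the allowance. This step belongs to the 55 steps counted.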